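`Cl[C:2]#[N+:6][O-:5].CC/[CH:1]=[CH:7]/[N+](=O)[O-]>>CC[C@@H:1]1[C:2](Cl)=[N:6][O:5][C@H:7]1[N+](=O)[O-]`

`Cl[C:2]#[N+:6][O-:5].CC(C)(C)/[CH:1]=[CH:7]/[N+](=O)[O-]>>CC(C)(C)[C@@H:1]1[C:2](Cl)=[N:6][O:5][C@H:7]1[N+](=O)[O-]`

As drawn, from left to right, either reaction is a 1,3-dipolar cycloaddition of a nitrile oxide to an alkene.

The single change between the ethyl member and the tert-butyl member is the group on C1: an ethyl group in the ethyl member, a tert-butyl group in the tert-butyl member. That group stands directly on a reacting atom, an alkene carbon that receives a new bond. The ethyl group joins C1 through a methylene carbon, the tert-butyl group through a quaternary carbon that bears three methyl groups. Both members share one partner, a chlorinated nitrile oxide: a chain of chlorine, C2, N6 and O5, with a positive charge on N6 and a negative charge on O5. The other partner in each is a nitroalkene: C1 is double-bonded to C7, C7 carries the nitro group, and each of these two carbons bears one hydrogen. In both reactions two bonds form, C2-C1 and O5-C7. C1-C7 drops to a single bond, and the triple bond C2-N6 of the nitrile oxide becomes the double bond of the product. As drawn, no bond breaks. Each product is an isoxazoline, a ring of five atoms running C1, C2, N6, O5, C7, with chlorine on C2, the varied group on C1 and the nitro group on C7; C1 and C7 are stereocentres.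

The geometries come from B3LYP-D3(BJ)/def2-SVP for both levels; the two barriers have the same kind of zero: the separated molecules; a gap is called only where it is larger than 1.0 kcal/mol; every barrier below is an electronic energy in the gas phase.

The ethyl member's barrier stands at 4.0 kcal/mol and the tert-butyl member's at 4.7 kcal/mol at B3LYP-D3(BJ)/def2-SVP, a gap of 0.7 kcal/mol: too close to call.

At B3LYP-D3(BJ)/def2-TZVP one finds a barrier of 6.7 kcal/mol for the ethyl member and of 8.2 kcal/mol for the tert-butyl member, a gap of 1.5 kcal/mol with the ethyl member as the lower.

From B3LYP-D3(BJ)/def2-SVP to B3LYP-D3(BJ)/def2-TZVP the ethyl member's barrier moves by +2.7 kcal/mol and the tert-butyl member's by +3.5 kcal/mol; the gap, the tert-butyl member's barrier less the ethyl member's, goes from +0.7 kcal/mol to +1.5 kcal/mol: a move of 0.8 kcal/mol.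

Among 781 counted pairs that 884 reactions of the class form, a single barrier moves by a median of 2.8 kcal/mol, the gap of a pair by a median of 0.3 kcal/mol, signs left aside; eight of ten gaps stay within 0.7 kcal/mol; among the 445 pairs with a called gap at B3LYP-D3(BJ)/def2-SVP the order is the same at B3LYP-D3(BJ)/def2-TZVP for 378, the other way round for none and too close to call for 67; the count takes in this pair too.

With a further pair of the class in view, carry the gap over from B3LYP-D3(BJ)/def2-SVP to B3LYP-D3(BJ)/def2-TZVP unchanged and allow 0.7 kcal/mol, which covers eight cases of ten; the barriers themselves move at least twice as far: 2.8 kcal/mol in the median against 0.3 kcal/mol; the 0.7 kcal/mol comes from the spread of the gaps' moves and says nothing of the error of either level.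

The gap of this pair moves by 0.8 kcal/mol, which lies beyond the 0.7 kcal/mol that covers eight cases of ten; and an order that cannot be called at B3LYP-D3(BJ)/def2-SVP is called at B3LYP-D3(BJ)/def2-TZVP: the lower barrier is the ethyl member's.

How often such an estimate holds was counted on some computed cases of the class; for further cases it may hold less often.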